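Which groups sit on or next to the reacting atoms of `Cl[C:8]1=[CH:1][C@@H:4]2[CH:3]=[CH:10][C@H:7]1[CH2:5][CH2:11]2>>Cl[c:8]1[cH:1][cH:4][cH:3][cH:10][cH:7]1.[CH2:5]=[CH2:11]`?

As drawn, from left to right, this step is a retro-Diels-Alder loss of an alkene from a bicyclooctadiene to an arene.

In `Cl[C:8]1=[CH:1][C@@H:4]2[CH:3]=[CH:10][C@H:7]1[CH2:5][CH2:11]2` the bridgehead carbons C4 and C7 each bear one hydrogen, and three bridges join them. The chlorine stands on C8, next to C7, while C1, next to C4, bears a hydrogen; these two carbons share a double bond. C3 and C10 share the second double bond. C5 and C11 are the two methylene groups of the saturated bridge.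

Which bonds change? C4-C11 and C7-C5 break, and C5-C11 rises to a double bond.

What is new in the products? C5 and C11 are now the two ends of `C=C`. C8, C1, C4, C3, C10 and C7 now form the arene ring of `Cl[c:8]1[cH:1][cH:4][cH:3][cH:10][cH:7]1`, where C4 and C7 bear only their two ring neighbours and a hydrogen.

Barriers from the reactant at its lowest located minimum, in electronic energy, in the gas phase, on geometries optimised at B3LYP-D3(BJ)/def2-SVP.

32.6 kcal/mol at M06-2X/def2-TZVP, 35.6 kcal/mol at ωB97M-V/def2-TZVP: this step's barrier moves by +3.0 kcal/mol between the two.

Its class, 124 steps computed alike, has a median of +3.2 kcal/mol for that change, with eight of ten from +2.9 kcal/mol to +3.5 kcal/mol: this step lies inside that span.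

What carries over to a next step computed alike is the barrier at M06-2X/def2-TZVP plus the class's median, with an allowance of 0.3 kcal/mol, as an estimate of the barrier at ωB97M-V/def2-TZVP: in the class itself that held for eight of ten or more of the steps.

Taken as it is, this step's barrier at M06-2X/def2-TZVP misses the one at ωB97M-V/def2-TZVP by 3.0 kcal/mol; with the median added the sum reads 35.8 kcal/mol and misses by 0.2 kcal/mol: within the allowance.

This step is one of the 124 steps counted.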